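The question is how high the barrier of the step `C(c1ccc(cc1)OC)(=O)C[c:3]1cc(O)c(C(=O)CCC(C)C)[c:1]([cH:9]1)[O:2][C:5](C)(C)[CH:10]=[CH2:6]>>C(CCC(C1=C(O)C=[C:3]([C@H:9]([C:1]1=[O:2])[CH2:6][CH:10]=[C:5](C)C)CC(c1ccc(OC)cc1)=O)=O)(C)C` stands and how long C6-C9 and C5-O2 are at its transition state.

The forecaster could see the structures and which bonds change, but it could see no number of the calculation. The step is a Claisen rearrangement of an allyl aryl ether. In the reactant, O2 joins the ring carbon C1 to C5, and C5 bears two methyl groups and a vinyl group made of C10 and C6. C9 is an unsubstituted ring carbon beside C1, and C3, its other ring neighbour, bears the side chain with the ketone. In the product C6-C9 has formed and C5-O2 has broken. O2-C1 rises to a double bond, C10-C5 becomes double, and C6-C10 falls to a single bond.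

The forecaster reasoned that the loss of the aromatic ring would push the barrier up. The forecaster argued that the tertiary C5 should bring it down again. Its two methyl groups should weaken C5-O2 and should stabilize positive character developing at C5. They should also favour the more substituted alkene. The acyl group on the ring was thought to help slightly by drawing electron density from the ring and making the departing oxygen a better acceptor. For the transition state the forecaster expected bond breaking ahead of bond formation, because the tertiary centre should tolerate cleavage and the aromatic ring should be a reluctant partner. The forecaster expected a strongly stretched C5-O2 and a C6-C9 that would remain long.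

The neural network potential OrbMol v2 provided both geometries and energies. Barriers start from the path's first minimum, in gas-phase electronic energy. The calculation finds a 28.7 kcal/mol barrier. The blind forecast of 29.0 kcal/mol for the barrier proved 0.3 kcal/mol too high. For the reaction as a whole there is a -4.7 kcal/mol reaction energy, from start to end of the path. The path started from one initial conformer.

Next comes the structure of the transition state. GFN2-xTB provided the bond orders, of Wiberg's kind. In the ring, the transition state shows C1-C9 with a bond order of 1.21 in the transition structure and C9-C3 with a bond order of 1.26. At the oxygen it has O2-C1 with a bond order of 1.42. The three-carbon chain shows C10-C5 with a bond order of 1.36 and C6-C10 with a bond order of 1.53. The two bonds named in the question appear there as C6-C9 with a bond order of 0.30 and C5-O2 with a bond order of 0.30.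

Now the lengths. The product has C6-C9 of length 1.56 Å at the product end, and the optimised saddle point shows C6-C9 at 2.22 Å at the saddle. The forecast of 2.55 Å for C6-C9 ended up 0.33 Å too long. The other bond shows a C5-O2 separation of 1.46 Å at the path's start and a C5-O2 distance of 2.07 Å at the saddle. The forecast of 2.35 Å for C5-O2 lay 0.28 Å too long. The potential stands in for ωB97M-V/def2-TZVPD. One shift fitted to DFT on related steps lowered the energy of the saddle point by three tenths of a kcal/mol.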